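`COC[N:4]=[N+:6]=[N-:8].COCC[C:9]#[CH:7]>>COCC[c:9]1[n:8][n:6][n:4](COC)[cH:7]1`

`COC[N:4]=[N+:6]=[N-:8].COC(=O)OC[C:9]#[CH:7]>>COC[n:4]1[n:6][n:8][c:9](COC(=O)OC)[cH:7]1`

Read from left to right, both reactions drawn here are of one class: each is a 1,3-dipolar cycloaddition of an azide to an alkyne.

Both the methoxymethyl member and the methoxycarbonyloxy member start from the same azide: a chain of three nitrogens, N4, N6 and N8, with a methoxymethyl group on N4. The partner in each is a terminal alkyne, with a hydrogen on C7 and a carbon chain on C9. In both reactions the new bonds are N4-C7 and N8-C9, and no bond breaks. The one change lies in the chain on C9. In each member a methylene carbon is attached to C9, and that methylene carries the group that differs: a methoxymethyl group in the methoxymethyl member, a methoxycarbonyloxy group in the methoxycarbonyloxy member. The methoxymethyl group is joined to the methylene through a carbon, the methoxycarbonyloxy group through an oxygen. C9 takes a new bond, the methylene stands next to it, and the changed group sits one atom further off. Each product is a triazole, with a five-membered ring. In it, N4 still bears the azide's methoxymethyl group, C7 still bears its hydrogen, and C9 bears the chain with the changed group.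

No structure is optimised anew in the solvent model: the geometries are the gas-phase ones; a gap is called only where it is larger than 1.0 kcal/mol; all barriers here are electronic energies from one level, B3LYP-D3(BJ)/def2-SVP; the two barriers have the same kind of zero: the separated molecules.

In the gas phase one finds a barrier of 15.0 kcal/mol for the methoxymethyl member and of 11.2 kcal/mol for the methoxycarbonyloxy member, a gap of 3.8 kcal/mol with the methoxycarbonyloxy member as the lower.

The barriers in a conductor-like polarizable continuum model of acetonitrile are 16.4 kcal/mol for the methoxymethyl member and 13.3 kcal/mol for the methoxycarbonyloxy member, a gap of 3.1 kcal/mol with the methoxycarbonyloxy member as the lower.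

The change from the gas phase to the conductor-like model of acetonitrile moves the methoxymethyl member's barrier by +1.4 kcal/mol and the methoxycarbonyloxy member's by +2.1 kcal/mol; the gap, the methoxycarbonyloxy member's barrier less the methoxymethyl member's, goes from -3.8 kcal/mol to -3.1 kcal/mol: a move of 0.7 kcal/mol.

Among 697 counted pairs that 504 reactions of the class form, the same change of medium moves a barrier by 2.0 kcal/mol in the median and a pair's gap by 0.3 kcal/mol, sizes without sign; eight of ten gaps move by 0.9 kcal/mol or less; of the 370 pairs with a called gap in the gas phase the order is the same in the conductor-like model of acetonitrile for 303, the other way round for none and too close to call for 67; the class's count takes in this pair too.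

As for a further pair of this class, the gap in the conductor-like model of acetonitrile is estimated as the gap in the gas phase, plus or minus 0.9 kcal/mol in eight cases of ten; against a gap's 0.3 kcal/mol, a barrier's own median move is 2.0 kcal/mol: twice as much or more; how true the continuum model is lies outside these numbers.

This pair's gap moves by 0.7 kcal/mol, within the allowance of 0.9 kcal/mol; the pair's order holds: the methoxycarbonyloxy member has the lower barrier in the gas phase and in the conductor-like model of acetonitrile.

How often such an estimate holds was counted on some computed cases of the class; for further cases it may hold less often.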